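Trust nothing but the drawing at the start: `C[C:4]1=[C:6](c2ccc(C#N)cc2)[O:9][C:7](=[O:8])[C:2]1=[O:3]>>C[C:4]([C:6](c1ccc(C#N)cc1)=[O:9])=[C:2]=[O:3].[C-:7]#[O+:8]`. The reactant holds a five-membered ring. In it C4 bears a methyl group and C6 bears an aryl ring with a cyano group. O9 links C6 to C7, C7 carries the carbonyl oxygen O8, and C2 carries the carbonyl oxygen O3, so C7 and C2 are two carbonyl carbons side by side. Two bonds break, O9-C7 and C7-C2, and C7 leaves with O8 as carbon monoxide. O9-C6 rises to a double bond, C4-C6 drops to a single bond, C2-C4 rises to a double bond, and C7-O8 rises to a triple bond. The step drawn here, read from left to right, is a loss of carbon monoxide from a furan-2,3-dione to an alpha-oxoketene.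

What should one make of the two bonds that break? The forecaster reasoned that C7-C2 should be the weak bond of the ring, between two electron-poor carbons. It reasoned that C2 could relax toward a linear ketene once C7 let go. It thought that O9-C7 would resist stretching through partial double-bond character. C7-C2 was expected to stretch first, with O9-C7 expected to rupture only in a second, downhill phase behind the saddle point. The forecaster pictured a path in two stages through one transition state. It judged that the reaction energy would be uphill, and that the transition state should therefore sit late. The forecaster guessed the height of the barrier from the type of step.

Now to the calculation. Energies are given in electronic energy at B3LYP-D3(BJ)/def2-SVP in the gas phase, unless something else is named, and a barrier is counted from the minimum at the reactant end of the path. Throughout, by bond order is meant the Wiberg bond order in the IAO basis.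

How long are O9-C7 and C7-C2 partway up? 25% into the stretch of the path in which the bonds change, the electronic energy at B3LYP-D3(BJ)/def2-SVP in the gas phase stands at 26.3 kcal/mol above the minimum at the reactant end of the path; O9-C7 is 1.82 Å long (bond order 0.50), C7-C2 is 1.78 Å long (0.69).

Which of the two gives way sooner? The blind forecast that C7-C2 would change before O9-C7 along the path does not hold: along the path O9-C7 changes before C7-C2. O9-C7 reaches half of its change at 26% of the stretch of the path in which the bonds change, and C7-C2 reaches half of its change at 44% of that stretch.

Do O9-C7 and C7-C2 change in separate phases? The blind forecast that the path would run in two stages does not hold: along the path the bonds change in one stage.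

Where does the transition state lie? The transition state lies at 54% of the stretch of the path in which the bonds change. The blind forecast that the transition state would be late holds: judged by how far the bond changes have come, the transition state is late.

How high is that saddle point? The calculation gives a 34.9 kcal/mol barrier in electronic energy above the minimum at the reactant end of the path at B3LYP-D3(BJ)/def2-SVP in the gas phase. Beside it stands a 32.4 kcal/mol barrier in electronic energy above the minimum at the reactant end of the path at ωB97M-V/def2-TZVP//B3LYP-D3(BJ)/def2-SVP in the gas phase. The blind forecast of 30.0 kcal/mol for the barrier in electronic energy above the minimum at the reactant end of the path at B3LYP-D3(BJ)/def2-SVP in the gas phase was 4.9 kcal/mol too low.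

What remains of O9-C7 and C7-C2 at the saddle point? 54% into the stretch of the path in which the bonds change, the electronic energy at B3LYP-D3(BJ)/def2-SVP in the gas phase stands at 34.9 kcal/mol above the minimum at the reactant end of the path; O9-C7 is 2.14 Å long (bond order 0.20), C7-C2 is 2.14 Å long (0.31).

At 54% of that stretch the path is not yet at its end: the energy there lies 10.3 kcal/mol above the minimum at the product end of the path. The calculation finds a reaction energy of 24.6 kcal/mol in electronic energy between the minima at the two ends of the path at B3LYP-D3(BJ)/def2-SVP in the gas phase. With the geometries unchanged, a better level, ωB97M-V/def2-TZVP, gives this step a reaction energy of +16.3 kcal/mol.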